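`CC(C)(C)/[CH:9]=[CH:6]\[CH2:1][N:4]=[N+:7]=[N-:3]>>CC(C)(C)[C@H:9]([CH:6]=[CH2:1])[N:3]=[N+:7]=[N-:4]` is the tert-butyl member, and `FC(F)(F)c1ccc(/[CH:9]=[CH:6]\[CH2:1][N:4]=[N+:7]=[N-:3])cc1>>FC(F)(F)c1ccc([C@@H:9]([N:3]=[N+:7]=[N-:4])[CH:6]=[CH2:1])cc1` is the 4-(trifluoromethyl)phenyl member.

Taken from left to right as drawn, the one reaction is a [3,3]-sigmatropic shift of an allylic azide (Winstein rearrangement) and so is the other.

One change separates the two structures: the group on C9, a tert-butyl group in the tert-butyl member and a 4-(trifluoromethyl)phenyl ring, joined through a ring carbon, in the 4-(trifluoromethyl)phenyl member. Left-hand side, both members: the azide chain N4, N7, N3 hangs from the methylene carbon C1 through N4, with N3 as its free end; C1 is joined to C6, and C6 is double-bonded to C9, which carries the group and one hydrogen. Right-hand side, both members: the azide hangs from C9 through N3, with N4 as the free end, and C6 and C1 make up a vinyl group on C9. C9 has four different substituents here, the group, the azide, the vinyl group and hydrogen, so it is a stereocentre as drawn. Bonds: N3-C9 forms and N4-C1 breaks. C6-C9 drops to a single bond and C1-C6 rises to a double bond. The changed group sits directly on C9, an atom whose bonds change. On the left, C9 is the double-bond carbon two bonds from C1; on the right, the group shares C9 with the azide.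

The four numbers rest on the structures optimised in the gas phase; reaction energies are ranked with their signs, the more negative being the lower, and not ranked at 1.0 kcal/mol or less apart; the level B3LYP-D3(BJ)/def2-SVP and electronic energy are common to the four reaction energies; for both members the reaction energy is taken between the reactant and the product, each at its lowest located minimum, right-hand side less left-hand side. Taken in the gas phase, the reaction energy is -3.2 kcal/mol in the tert-butyl member's case and 2.7 kcal/mol in the 4-(trifluoromethyl)phenyl member's, so that the tert-butyl member lies 5.9 kcal/mol lower. The reaction energies in a conductor-like polarizable continuum model of toluene are -3.0 kcal/mol (the tert-butyl member) and 2.9 kcal/mol (the 4-(trifluoromethyl)phenyl member): the tert-butyl member is lower in reaction energy by 5.9 kcal/mol. The 4-(trifluoromethyl)phenyl member's reaction energy less the tert-butyl member's equals the energy of an exchange on paper, in which the 4-(trifluoromethyl)phenyl member's reaction runs forwards and the tert-butyl member's backwards. The tert-butyl member's reaction energy shifts by +0.2 kcal/mol between the gas phase and the conductor-like model of toluene; the 4-(trifluoromethyl)phenyl member's shifts by +0.2 kcal/mol; the difference is +5.9 kcal/mol both times: unchanged to the tenth. The count for this class covers 71 pairs built from 50 reactions: one reaction energy shifts by 0.4 kcal/mol and a pair's difference by 0.4 kcal/mol (median sizes); in eight pairs out of ten the difference changes by 0.8 kcal/mol at most; of 51 pairs with a lower member in the gas phase, that member is still the lower in the conductor-like model of toluene in 49, the other one in none, and the call is too close in 2; this pair is part of that count. If the pair is a new one of this class, estimate the difference in the conductor-like model of toluene by the one in the gas phase; eight times out of ten the two lie within 0.8 kcal/mol; the lower member stays the lower in 49 of 51 pairs that can be ranked; in this class one reaction energy alone shifts no more than a difference changes: 0.4 kcal/mol against 0.4 kcal/mol in the median; the counts compare one setting with the other and give no verdict on the continuum model. In this pair the difference is the same to the tenth at both settings, within the rule's 0.8 kcal/mol; the ranking is the same both times: the tert-butyl member lies lower in the gas phase and in the conductor-like model of toluene.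

How often such an estimate holds was counted on some computed cases of the class; for further cases it may hold less often.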